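The bonds to make in `CC(=O)/[CH:8]=[N+:7](\C)[CH2-:6].C[C:2](C)=[CH2:3]>>CC(=O)[C@H:8]1[N:7](C)[CH2:6][CH2:3][C:2]1(C)C` are C8-C2 and C6-C3, and C2-C3 and N7-C8 each drop to a single bond. The step drawn here, read from left to right, is a 1,3-dipolar cycloaddition of an azomethine ylide to an alkene. The ylide is `CC(=O)/[CH:8]=[N+:7](\C)[CH2-:6]`, a chain of three atoms: C8, N7 and C6. C6 is a methylene end and bears the formal negative charge. N7 bears the formal positive charge and a methyl group, and it is double-bonded to C8. C8 carries one hydrogen and an acetyl group. The alkene is `C[C:2](C)=[CH2:3]`, and its two ends differ as drawn: C3 is a methylene end with two hydrogens, and C2 carries two methyl groups. The drawing pairs the acetyl-bearing C8 with the dimethyl-bearing C2, and the methylene end C6 with the methylene end C3. What is new in the product is a five-membered ring of N7, C6, C3, C2 and C8, with both formal charges gone and N7 a neutral amine nitrogen. C8 is now a drawn stereocentre, and C2 now bears four carbons.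
In the steps of this class two molecules meet at the saddle point; either barrier is a height above the separated molecules; energies, harmonic frequencies and geometries are from B3LYP-D3(BJ)/def2-SVP, each gas ideal, 1 atm, 298.15 K. Zero-point energy, thermal enthalpy and entropy all change on the way up; the first two changes, and minus the temperature times the third, make the electronic barrier a free energy of activation. This step's barrier goes from 2.2 kcal/mol in electronic energy to 15.9 kcal/mol in free energy: by +13.7 kcal/mol. +12.8 kcal/mol is the entropy term by itself: where two molecules moved and turned freely, one unit does so at the saddle point, and the rest has become vibration. The class is counted over 170 steps: their median correction is +14.3 kcal/mol, and four in five of them fall between +13.3 kcal/mol and +15.2 kcal/mol; the step told here lies inside that range. With only the electronic barrier of a further step in hand: add 14.3 kcal/mol, keep 1.0 kcal/mol as margin; at least four of five counted steps lay inside. Here: 2.2 kcal/mol plus 14.3 kcal/mol makes 16.5 kcal/mol, against 15.9 kcal/mol computed: 0.6 kcal/mol apart, inside the margin.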